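Groups on the reacting atoms, as drawn in `CO[C@H:2]1[CH2:3][C:1](c2ccccc2)=[N:6]1>>CO/[CH:2]=[N:6]/[C:1](c1ccccc1)=[CH2:3]`: C2 carries a methoxy group and one hydrogen, and it is the one stereocentre of the reactant. C1 carries a phenyl ring. C3 is a methylene with two hydrogens and no other substituent, and N6 has no substituent at all. The step drawn here, read from left to right, is a four-electron ring opening of a 1-azetine.

Note the connections. The four-membered ring of the reactant is made of C1, C3, C2 and N6: C1 is joined to C3 by a single bond and to N6 by a double bond, and C2 is joined to C3 and to N6 by single bonds. The one carbon-nitrogen double bond of the molecule lies in the ring, with the phenyl ring attached at its carbon end, and the methoxy oxygen stands on the ring carbon at the other side of the nitrogen. Four bonds change, all of them ring bonds. C3-C2 breaks, and that one break is what opens the ring. C3-C1 rises to a double bond. N6-C2 rises to a double bond. C1-N6 drops to a single bond. No bond to the phenyl ring, to the methoxy oxygen or to any hydrogen is touched in the drawing. What is new in `[CH2:3]=[C:1](/[N:6]=[CH:2]/OC)c1ccccc1` is an open chain with two double bonds: a terminal methylene on C1, which keeps its phenyl ring, and a carbon-nitrogen double bond at C2, which keeps its methoxy group and its hydrogen and is no longer a stereocentre.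

Electronic energies in the gas phase, barriers from the reactant at its lowest located minimum; both levels on geometries from B3LYP-D3(BJ)/def2-SVP. This step's barrier is 22.4 kcal/mol at B3LYP-D3(BJ)/def2-SVP and 25.6 kcal/mol at ωB97M-V/def2-TZVP: it moves by +3.2 kcal/mol. The class's own record, 328 steps computed alike: a median move of +3.7 kcal/mol, eight of ten from +2.7 kcal/mol to +5.3 kcal/mol: this step lies inside that span. What to allow for on a next step of this class computed alike: 1.6 kcal/mol around the barrier at B3LYP-D3(BJ)/def2-SVP with the class's median added, as in eight of ten or more of these steps. Held against this step: the sum, 26.1 kcal/mol, lies 0.5 kcal/mol from the barrier at ωB97M-V/def2-TZVP, 25.6 kcal/mol: inside the allowance.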